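In the reaction as drawn, `Br[c:5]1o[cH:7][cH:8][cH:3]1.Fc1cc(F)cc([CH:1]=[O:6])c1>>Fc1cc(F)cc([C@H:1]2[C@:5]3(Br)O[C@@H:7]([CH:8]=[CH:3]3)[O:6]2)c1`, a bromine atom sits on C5 of the furan ring, next to the ring oxygen. The other carbon beside that oxygen, C7, carries a hydrogen. On the second partner, C1 is the aldehyde carbon, doubly bonded to O6 and attached to an aryl ring with two fluorine atoms. Two bonds form, C5-C1 and C7-O6. C1-O6 drops to a single bond, as do C5-C3 and C8-C7, and C3-C8 rises to a double bond. The transition state is endo, and its reacting atoms form a ring of six atoms.

As drawn, from left to right, this step is a hetero-Diels-Alder reaction of a diene with a heterodienophile.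

The forecaster reasoned that the furan would have to give up the stabilization of its ring. It argued that the carbonyl would make a poor trade of its strong double bond for single bonds. Each of these costs was expected to add to the barrier. The forecaster thought that the bromine and the two fluorines would partly cancel. The forecaster reasoned that the losses would roughly balance the two new bonds, and it expected a slightly uphill step.

What height does the barrier reach? Energies are given in electronic energy at ωB97M-V/def2-TZVP//B3LYP-D3(BJ)/def2-SVP in the gas phase and a barrier is counted from the separated molecules, unless something else is named. The calculation gives a barrier of 22.0 kcal/mol at ωB97M-V/def2-TZVP//B3LYP-D3(BJ)/def2-SVP in the gas phase, in electronic energy, above the separated molecules. The blind forecast of 30.0 kcal/mol for the barrier in electronic energy above the separated molecules at ωB97M-V/def2-TZVP//B3LYP-D3(BJ)/def2-SVP in the gas phase was 8.0 kcal/mol too high.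

The same structures can be carried to other levels of theory. Keeping the structures of the saddle point and of the minima on both sides as B3LYP-D3(BJ)/def2-SVP gave them, the barrier in electronic energy above the separated molecules in the gas phase is 21.5 kcal/mol at B3LYP-D3(BJ)/def2-SVP, 29.4 kcal/mol at B3LYP/6-31G(d), 23.4 kcal/mol at M06-2X/def2-TZVP, 17.6 kcal/mol at PBE0-D3(BJ)/def2-SVP and 22.0 kcal/mol at ωB97M-V/def2-TZVP. One yardstick for these values is the level that supplied the geometries. With B3LYP-D3(BJ)/def2-SVP as the reference, B3LYP/6-31G(d)//B3LYP-D3(BJ)/def2-SVP gives a barrier, counted from the separated molecules, that is 7.9 kcal/mol higher, in electronic energy in the gas phase. With B3LYP-D3(BJ)/def2-SVP as the reference, M06-2X/def2-TZVP//B3LYP-D3(BJ)/def2-SVP gives a barrier, counted from the separated molecules, that is 1.9 kcal/mol higher, in electronic energy in the gas phase. With B3LYP-D3(BJ)/def2-SVP as the reference, PBE0-D3(BJ)/def2-SVP//B3LYP-D3(BJ)/def2-SVP gives a barrier, counted from the separated molecules, that is 3.9 kcal/mol lower, in electronic energy in the gas phase.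

Continuum models of two solvents come last, each in two forms. Going from the gas phase to a conductor-like polarizable continuum model of toluene at B3LYP-D3(BJ)/def2-SVP, in electronic energy, moves the barrier, counted from the separated molecules, by 0.4 kcal/mol: the two values count as about the same, and going from the gas phase to the SMD (solvation model based on density) continuum model of toluene at B3LYP-D3(BJ)/def2-SVP, in electronic energy, moves the barrier, counted from the separated molecules, by 0.7 kcal/mol: the two values count as about the same. The second solvent supplies its own pair of values: going from the gas phase to a conductor-like polarizable continuum model of acetonitrile at B3LYP-D3(BJ)/def2-SVP, in electronic energy, moves the barrier, counted from the separated molecules, by 0.7 kcal/mol: the two values count as about the same, and going from the gas phase to the SMD (solvation model based on density) continuum model of acetonitrile at B3LYP-D3(BJ)/def2-SVP, in electronic energy, moves the barrier, counted from the separated molecules, by 0.5 kcal/mol: the two values count as about the same.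

The remaining question is where the step leads. The step has a reaction energy of 0.1 kcal/mol at ωB97M-V/def2-TZVP//B3LYP-D3(BJ)/def2-SVP in the gas phase, in electronic energy, between the separate, relaxed molecules of the two sides. The blind forecast of 1.0 kcal/mol for the reaction energy in electronic energy between the separate, relaxed molecules of the two sides at ωB97M-V/def2-TZVP//B3LYP-D3(BJ)/def2-SVP in the gas phase was 0.9 kcal/mol too high, which counts as a hit. The path has a reaction energy of 5.6 kcal/mol at ωB97M-V/def2-TZVP//B3LYP-D3(BJ)/def2-SVP in the gas phase, in electronic energy, between the minima at the two ends of the path. The geometry's own level assigns it a reaction energy of 13.0 kcal/mol at B3LYP-D3(BJ)/def2-SVP in the gas phase, in electronic energy, between the minima at the two ends of the path.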